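I begin at the reactant end of the path, with the two partners as drawn. The whole step is `CC[N+:1](=[CH2:8])[O-:7].O=C[CH:2]=[CH2:5]>>CC[N:1]1[CH2:8][CH2:5][C@@H:2](C=O)[O:7]1`. The step drawn here, read from left to right, is a 1,3-dipolar cycloaddition of a nitrone to an alkene.

On the left stands `CC[N+:1](=[CH2:8])[O-:7]`. N1 carries an ethyl group, a double bond to C8 and a single bond to O7. N1 has the formal positive charge and O7 the formal negative charge. So C8, N1 and O7 make up the three-atom chain that reacts. On the right stands `O=C[CH:2]=[CH2:5]`. C5 is a terminal methylene carbon, double-bonded to C2. C2 carries the formyl group.

Now the other side of the arrow: `CC[N:1]1[CH2:8][CH2:5][C@@H:2](C=O)[O:7]1`. I read off the new connections. C8 is bonded to C5 and O7 is bonded to C2, so a ring of five atoms closes through N1, C8, C5, C2 and O7. Two bonds form, C8-C5 and O7-C2. C8-N1 drops to a single bond. C5-C2 drops to a single bond. N1 and O7 both end up neutral. The ethyl group stays on N1, and the formyl group stays on C2, its carbonyl drawn alike on both sides. That is my bond list, and I hold to it.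

The path I follow is endo, with the formyl group as the reference group, and s-cis: the oxygen of that carbonyl group lies on the same side of its bond to C2 as the double bond C5-C2.

Two things are open: the place of the transition state, and the sequence of the two new bonds. I fix my terms now. The setting, unless another is named: electronic energy, B3LYP-D3(BJ)/def2-SVP, the gas phase, with a barrier measured from the complex of the two partners. The charges are IAO charges and the bond orders are of Wiberg's kind, in the IAO basis.

I look at the two pairs of atoms that must bond, C8 with C5 and O7 with C2. At 4% of the stretch of the path in which the bonds change, the electronic energy at B3LYP-D3(BJ)/def2-SVP in the gas phase is 3.0 kcal/mol above the complex of the two partners, with C8-C5 at 2.62 Å (bond order 0.10), O7-C2 at 2.61 Å (0.06).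

Where does the transition state lie? The transition state is reached at 37% of the stretch of the path in which the bonds change. How high is it? The climb comes out as an 8.3 kcal/mol barrier at B3LYP-D3(BJ)/def2-SVP in the gas phase, in electronic energy, above the complex of the two partners. Beside that stands a 13.2 kcal/mol barrier at ωB97M-V/def2-TZVP//B3LYP-D3(BJ)/def2-SVP in the gas phase, in electronic energy, above the complex of the two partners. How far have the bonds come at that point? Judged by how far the bond changes have come at the transition state, 34% on average (under 40% early, over 60% late), the transition state is early; the per cent of the stretch says where it lies on the way, which is another measure.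

Do C8-C5 and O7-C2 change together or one after the other? Along the path C8-C5 changes before O7-C2. In numbers, C8-C5 has made half of its change by 39% of the stretch of the path in which the bonds change, and O7-C2 has made half of its change by 70% of that stretch. Along the path the bonds change in one stage.

I return to the same pairs, C8 with C5 and O7 with C2, beyond the transition state. At 76% of the stretch of the path in which the bonds change, the electronic energy at B3LYP-D3(BJ)/def2-SVP in the gas phase is 2.0 kcal/mol below the complex of the two partners, with C8-C5 at 1.60 Å (bond order 0.91), O7-C2 at 1.94 Å (0.55). From the point at 76% of that stretch the energy has 17.4 kcal/mol yet to fall to the minimum at the product end of the path. The calculation gives a reaction energy of -19.4 kcal/mol at B3LYP-D3(BJ)/def2-SVP in the gas phase, in electronic energy, between the minima at the two ends of the path.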